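`CC(=O)[CH:1]([N:7]=[C:8]=O)[O:2]C`

Notes to self, groups on the reacting atoms as drawn. C1 carries four things: one hydrogen, an acetyl group, a methoxy group bound through O2, and an isocyanate group bound through N7. That makes C1 a saturated carbon with two heteroatoms on it. C8 is the central carbon of the isocyanate, double-bonded to N7 and to an unlabelled oxygen. The step as drawn: `CC(=O)[CH:1]([N:7]=[C:8]=O)[O:2]C>>CC(=O)/[CH:1]=[N:7]/[C:8](=O)[O:2]C`. Steps of two public data sets, computed anew, with the same pattern of forming, breaking and order-changing bonds between the same elements make up its class.

One neutral molecule goes in and one neutral molecule comes out, with the same atoms on both sides and no formal charges, so the two are isomers. The bond changes all lie among C1, N7, C8 and O2. C8-O2 forms. C1-O2 breaks. So O2 leaves C1 and takes its methyl group along to C8, which is two atoms along the chain through N7. C8-N7 drops to a single bond. C1-N7 rises to a double bond. At the saddle point the reacting atoms C1, N7, C8 and O2 form a ring of four atoms. The acetyl group appears nowhere in the list of changing bonds, and neither does the hydrogen on C1 or the methyl on O2. The unlabelled oxygen stays double-bonded to C8. New in the product is an imine: C1 now bears its hydrogen, its acetyl group and the double bond to N7, and N7 bears a methoxycarbonyl group, with C8 holding the carbonyl oxygen, O2 and N7.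

On geometries from B3LYP-D3(BJ)/def2-SVP throughout: electronic energies in the gas phase, with barriers from the minimum at the reactant end of the path. At B3LYP/def2-SVP this step's barrier is 45.2 kcal/mol, at B3LYP-D3(BJ)/def2-SVP 45.5 kcal/mol: a move by +0.3 kcal/mol. Its class, 72 steps computed alike, has a median of -0.7 kcal/mol for that change, with eight of ten from -1.3 kcal/mol to -0.2 kcal/mol: this step lies over the upper end of that span. For a next step of this class computed alike: add the class's median to the barrier at B3LYP/def2-SVP and allow for 0.6 kcal/mol: in eight of ten or more of these steps the sum lay that near the barrier at B3LYP-D3(BJ)/def2-SVP. On this step itself 45.2 kcal/mol with the median added gives 44.5 kcal/mol, 1.0 kcal/mol from the 45.5 kcal/mol at B3LYP-D3(BJ)/def2-SVP: outside that allowance; taken as it is, the barrier at B3LYP/def2-SVP misses that at B3LYP-D3(BJ)/def2-SVP by 0.3 kcal/mol; this step is itself among the 72 steps counted.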